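Student: How far does the barrier of this step depend on the level at which it is evaluated?

Tutor: Start with the bonds that have to be made and broken. In `ON[NH:8][CH2:2][O:4][CH3:3]` the oxygen O4 sits between the methylene carbon C2 and the methyl carbon C3, and C2 is also bonded to the nitrogen N8. The products are `[O:4]=[CH2:2]` and `ON[NH:8][CH3:3]`. To get there, C3-N8 forms, C3-O4 breaks and C2-N8 breaks. C2-O4 rises to a double bond, and that is the formaldehyde leaving. In effect the methyl group changes its partner from oxygen to nitrogen, while the carbon that used to link these two atoms departs with the oxygen.

Look at which atoms take part: C2, O4, C3 and N8. At the saddle point the reacting atoms form a ring of four atoms.

Now to your question. A saddle point and the minima on both sides have to be optimised at some level, and the other levels are then single points on those geometries. Here is the convention for everything that comes next: the level is B3LYP-D3(BJ)/def2-SVP in the gas phase and the energies are given in electronic energy, unless something else is named; a barrier is counted from the minimum at the reactant end of the path.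

What remains open can be put as questions. What does each change of level do to the barrier, in which direction and by how much? And how high is the barrier itself at each level?

Take the shifts before the barriers, one level after the other. For the first of the two levels with the other basis set, in electronic energy in the gas phase, the change from B3LYP-D3(BJ)/def2-SVP to M06-2X/def2-TZVP//B3LYP-D3(BJ)/def2-SVP raises the barrier, counted from the minimum at the reactant end of the path, by 5.4 kcal/mol. For the second of them, in electronic energy in the gas phase, the change from B3LYP-D3(BJ)/def2-SVP to ωB97M-V/def2-TZVP//B3LYP-D3(BJ)/def2-SVP raises the barrier, counted from the minimum at the reactant end of the path, by 2.0 kcal/mol.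

Keep in mind that each of these statements belongs to these levels and to this one saddle point. When you quote a barrier for this step, quote its level with it.

The barriers themselves come next, and they include the level that differs from the geometry's own by the dispersion term alone: with the saddle point and the minima on both sides kept as optimised at B3LYP-D3(BJ)/def2-SVP, the barrier in electronic energy above the minimum at the reactant end of the path in the gas phase comes to 75.2 kcal/mol at B3LYP-D3(BJ)/def2-SVP, 76.3 kcal/mol at B3LYP/def2-SVP, 80.7 kcal/mol at M06-2X/def2-TZVP and 77.3 kcal/mol at ωB97M-V/def2-TZVP.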